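In `C[C:9]1=[CH:13][CH2:6][CH2:12][CH:5]=[C:1]1C=O.[CH2:3]=[CH2:8]>>C[c:9]1[cH:13][cH:6][cH:12][cH:5][c:1]1C=O.[CH3:3][CH3:8]`, the ring on the left carries a methyl group on C9 and an aldehyde group on its neighbour C1. C6 and C12 are the two saturated ring carbons, each with two hydrogens. C13 stands between C9 and C6, and C5 stands between C1 and C12, so neither group sits directly on a carbon that gives up a hydrogen. The partner is plain ethylene, with only hydrogens on C3 and C8.

As drawn, from left to right, this step is a transfer of two hydrogens from a dihydroarene to an alkene, drawn as one step.

The bonds H6-C6 and C12-H12 break, while H6-C3 and H12-C8 form. C3-C8 drops to a single bond, and C6-C12 gains double-bond character. The right side holds a benzene ring, still bearing its methyl and aldehyde groups, and ethane.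

Before I lean on any barrier for this step, I want to know how much it hangs on the level chosen. The saddle point and the minima on both sides were optimised at B3LYP-D3(BJ)/def2-SVP, and the other levels are single-point energies on those geometries. How high is the saddle point at each level? And how far apart do the numbers lie?

Unless the sentence names something else, read every energy as electronic energy at B3LYP-D3(BJ)/def2-SVP in the gas phase and every barrier as measured from the separated molecules. The optimised saddle point comes with a barrier that comes to 24.3 kcal/mol in electronic energy above the separated molecules at B3LYP-D3(BJ)/def2-SVP in the gas phase. The first single-point calculation gives a barrier that comes to 31.3 kcal/mol in electronic energy above the separated molecules at M06-2X/6-31G(d)//B3LYP-D3(BJ)/def2-SVP in the gas phase. The remaining level yields a barrier that comes to 33.1 kcal/mol in electronic energy above the separated molecules at M06-2X/6-311+G(d,p)//B3LYP-D3(BJ)/def2-SVP in the gas phase.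

Now the two ends of the path: what separates the starting molecules from the products? The optimised structures come with a reaction energy of -42.9 kcal/mol in electronic energy between the separate, relaxed molecules of the two sides at B3LYP-D3(BJ)/def2-SVP in the gas phase. The first single-point calculation gives a reaction energy of -42.4 kcal/mol in electronic energy between the separate, relaxed molecules of the two sides at M06-2X/6-31G(d)//B3LYP-D3(BJ)/def2-SVP in the gas phase. The remaining level yields a reaction energy of -39.6 kcal/mol in electronic energy between the separate, relaxed molecules of the two sides at M06-2X/6-311+G(d,p)//B3LYP-D3(BJ)/def2-SVP in the gas phase.

That leaves the barrier at each single-point level set against the level of the geometries. Taking the levels in the same order, from B3LYP-D3(BJ)/def2-SVP to M06-2X/6-31G(d)//B3LYP-D3(BJ)/def2-SVP the barrier, counted from the separated molecules, rises by 7.0 kcal/mol; both barriers are in electronic energy in the gas phase. For the remaining level, from B3LYP-D3(BJ)/def2-SVP to M06-2X/6-311+G(d,p)//B3LYP-D3(BJ)/def2-SVP the barrier, counted from the separated molecules, rises by 8.8 kcal/mol; both barriers are in electronic energy in the gas phase.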